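`Cl[C:1]([CH:3]=[CH2:4])=[CH2:9].CO/[CH:6]=[CH:2]/C=O`

Both reactions start from the same diene, `[CH2:4]=[CH:3][C:1](=[CH2:9])Cl`, and both use a partner with a double bond between C2 and C6 and an aldehyde group on C2. In both, two new bonds form, C4-C6 and C9-C2, and a ring of six atoms closes through C4, C3, C1, C9, C2 and C6. C3-C1 rises to a double bond, while C4-C3, C1-C9 and C6-C2 drop to single bonds. The chlorine stays on C1 and the aldehyde group stays on C2.

One thing differs: the group on C6. The partners are `CO/[CH:6]=[CH:2]/C=O`, where a methoxy group is bound to C6 through its oxygen, and `O=C/[CH:2]=[CH:6]/C(F)(F)F`, where a trifluoromethyl group is bound to C6 through its carbon. The change therefore sits directly on a reacting atom: C6 receives the new bond to C4, and its bond to C2 drops to a single bond. How high is the barrier with each group? Does the change appear at C4-C6 alone, or also at C9-C2, the bond that forms on the neighbouring atom C2?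

Energies are given in electronic energy at ωB97M-V/def2-TZVP//B3LYP-D3(BJ)/def2-SVP in the gas phase, unless something else is named, and a barrier is counted from the separated molecules. Across the pair, going from the trifluoromethyl member to the methoxy member raises the barrier in electronic energy above the separated molecules at ωB97M-V/def2-TZVP//B3LYP-D3(BJ)/def2-SVP in the gas phase by 9.5 kcal/mol, from 14.7 kcal/mol to 24.2 kcal/mol. The two transition states also have barriers at the level of their geometry optimisation, and the barrier in electronic energy above the separated molecules at B3LYP-D3(BJ)/def2-SVP in the gas phase for the methoxy member, 17.0 kcal/mol, is higher than that for the trifluoromethyl member, 7.3 kcal/mol.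

Now the transition states. The group stands on C6, and the bond to ask about next is C4-C6. C4-C6 at the transition state of the methoxy member, 2.05 Å, is shorter than that bond at the transition state of the trifluoromethyl member, 2.13 Å. The neighbouring atom C2 carries the other forming bond. C9-C2 at the transition state of the methoxy member, 2.32 Å, is shorter than that bond at the transition state of the trifluoromethyl member, 2.47 Å. Within each member, the two distances can be set side by side: C9-C2 at the transition state of the methoxy member, 2.32 Å, is longer than C4-C6, 2.05 Å, and C9-C2 at the transition state of the trifluoromethyl member, 2.47 Å, is longer than C4-C6, 2.13 Å.

Lengths are one measure, and bond orders are another. Bond orders are Wiberg bond orders in the IAO basis, at B3LYP-D3(BJ)/def2-SVP. How far have the forming bonds come at each transition state? The mean share of their change in bond order that the two forming bonds have made at the transition state of the methoxy member, 41%, is larger than that at the transition state of the trifluoromethyl member, 33%. Placed along the path, the transition state of the methoxy member is central, and the transition state of the trifluoromethyl member is early. How evenly do the two new bonds develop? The synchronicity at the transition state of the methoxy member, 0.86, is larger than that at the transition state of the trifluoromethyl member, 0.79.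

Where does the step end? In each product, C6 carries its group and C2 the aldehyde group, on neighbouring ring atoms, and the chlorine sits on C1 of the ring double bond. The reaction energy in electronic energy between the separate, relaxed molecules of the two sides at ωB97M-V/def2-TZVP//B3LYP-D3(BJ)/def2-SVP in the gas phase for the trifluoromethyl member, -50.6 kcal/mol, is lower than that for the methoxy member, -38.9 kcal/mol.

And the C9-C2 distance at the transition state beside the barrier?

In this pair the lower barrier in electronic energy above the separated molecules at ωB97M-V/def2-TZVP//B3LYP-D3(BJ)/def2-SVP in the gas phase goes with the longer C9-C2 distance at the transition state.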